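Note to self: read the groups off the drawing of `COC(OC)[C@@H:8]([CH2:1][CH:3]=[CH2:2])[CH:5]=[CH2:7]>>COC(OC)/[CH:8]=[CH:5]/[CH2:7][CH2:2][CH:3]=[CH2:1]` and stay with the drawing. Apart from hydrogens and the carbons of the reacting chain itself, the one group on a reacting atom is the dimethoxymethyl group, and it sits on C8. That group is a carbon bearing one hydrogen and two methoxy groups, so both oxygens stand two bonds away from C8 and neither is attached to a reacting atom. C8 also carries one hydrogen, an allyl arm through C1 and a vinyl arm through C5, and it is drawn as a stereocentre. C1 is a methylene group, C3 and C5 each carry one hydrogen, and C2 and C7 are methylene ends. Walking along the reacting atoms gives C2, C3, C1, C8, C5, C7: six carbons in an open chain, with double bonds C2-C3 and C5-C7 at its two ends and the single bond C1-C8 in the middle. The reactant is an open-chain diene.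

As drawn, from left to right, this step is a Cope rearrangement.

Now the changes, one bond at a time. C2-C7 forms, joining the two methylene ends. C1-C8 breaks, and this is the single bond in the middle of the chain. C3-C1 rises to a double bond, and C8-C5 rises to a double bond. C2-C3 drops to a single bond, and C5-C7 drops to a single bond.

The product is again an open-chain diene, with its atoms joined in a new sequence: C1, C3, C2, C7, C5, C8. C1 is now a methylene end, doubly bonded to C3. C2 and C7 are now two methylene groups in the chain between the two double bonds. The dimethoxymethyl group stays on C8 throughout, so in the product it sits on an alkene carbon. C8 is drawn with one hydrogen on each side of the step, it is no stereocentre in the product, and the double bond C8-C5 is drawn trans.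

At the saddle point the six reacting atoms form a ring of six atoms, in a boat shape.

Energies are electronic, at B3LYP-D3(BJ)/def2-SVP in the gas phase, counted from the minimum at the reactant end of the path; how far a bond has come means the share made of its change in Wiberg bond order between the path's two ends.

37.7 kcal/mol up to the saddle point, -2.0 kcal/mol from end to end of the path.

At the saddle point C2-C7 measures 2.23 Å (bond order 0.39) and C1-C8 measures 2.23 Å (bond order 0.38).

The 509 steps of its class, computed alike, have a median of 49% for how far the two forming and breaking bonds have come at the saddle point, and eight of ten lie between 47% and 53%; here it is 50% on the mean: this step lies inside that span.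

Cut in two at their median reaction energy, -2.0 kcal/mol, these steps part so: the half with the lower reaction energies has its saddle points at a median of 48%, the other half at 50%: in this class the bonds have come less far at the saddle points of the steps with the lower reaction energies; this step is of the half with the lower reaction energies.

Its class beside two others computed alike, in the order of their median reaction energies; each gives that median and the median of how far the bonds have come at the saddle points: 45 steps of the kind an addition of a singlet carbene to an alkyne (a cyclopropene forms): -66.8 kcal/mol, 26%; 97 steps of the kind a transfer of two hydrogens from an amine borane to a carbonyl group: -15.3 kcal/mol, 38%; this step's own class, 509 steps: -2.0 kcal/mol, 49%.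

On a next step of this step's class allow for 4 points to either side of the class's median: eight of ten or more of its steps lie within that; less far the lower that next step's reaction energy. With the geometries unchanged, a better level, ωB97M-V/def2-TZVP, gives this step a barrier of 45.0 kcal/mol.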